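`C[C:5]1=[CH:4][CH2:2][N:9]=[N:7][CH2:3]1`

Two bonds have to break, C2-N9 and C3-N7, and four others change their order, C2-C4, C5-C3, N7-N9 and C4-C5, in `C[C:5]1=[CH:4][CH2:2][N:9]=[N:7][CH2:3]1>>C[C:5]([CH:4]=[CH2:2])=[CH2:3].[N:9]#[N:7]`. As drawn, from left to right, this step is a retro-Diels-Alder loss of dinitrogen from a 3,6-dihydropyridazine to a diene.

The reactant `C[C:5]1=[CH:4][CH2:2][N:9]=[N:7][CH2:3]1` is one six-membered ring of four carbons and two nitrogens. Going round it from the nitrogens, N7 is double-bonded to N9, and N9 is joined to the methylene carbon C2. C2 is joined to C4, which carries one hydrogen. C4 is double-bonded to C5, C5 is joined to the methylene carbon C3, and C3 closes the ring back to N7. The ring has one substituent, a methyl group on C5, and C5 carries no hydrogen. Neither nitrogen bears a hydrogen or a group: each has its ring neighbours and nothing else. The two methylene carbons are each bonded to one nitrogen, and their carbon neighbours differ, C4 with its hydrogen for C2 and C5 with its methyl group for C3.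

Both bonds from carbon to nitrogen are lost, so the ring opens and one molecule becomes two, `[CH2:2]=[CH:4][C:5](=[CH2:3])C` and `[N:9]#[N:7]`. In the same step, C2-C4 rises to a double bond, C5-C3 rises to a double bond, and C4-C5 drops to a single bond, which leaves it as the link between the two new carbon-carbon double bonds. N7-N9 rises to a triple bond, and the two nitrogens now bear nothing but each other. C2 and C3 are now methylene ends of the diene. Every hydrogen stays on the carbon that carried it in the ring, and the methyl group stays on C5.

B3LYP-D3(BJ)/def2-SVP, gas phase, for energies, geometries and harmonic frequencies alike; in this class one molecule passes through the saddle point, and both barriers count from the reactant at its lowest located minimum. Vibrations keep half a quantum each even at absolute zero: the zero-point energy; its change on the way to the saddle point goes into the barrier. This reaction's barrier: 10.8 kcal/mol in electronic energy, 8.9 kcal/mol with zero-point energy; the correction is -1.9 kcal/mol. In the 337 reactions counted for this class the median correction is -1.8 kcal/mol, four in five from -2.0 kcal/mol to -1.6 kcal/mol. Among these reactions a correction of -1.8 kcal/mol brought the electronic barrier to the one with zero-point energy, within a margin of 0.2 kcal/mol, in at least four cases in five. 10.8 kcal/mol less 1.8 kcal/mol leaves 9.0 kcal/mol; computed: 8.9 kcal/mol; the gap, 0.1 kcal/mol, lies inside the margin.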